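What could a forecaster see here, and what was hidden? Visible were the two drawn molecules, the product, and the list of bonds that change. Hidden was every energy, every length and every bond order of the saddle point. For the names, partner A is `[CH2:3]=[CH:7]/[CH:4]=[CH:9]/N(C)C`, which bears C3, C4, C7 and C9, and partner B is `C/[CH:2]=[CH:1]/[N+](=O)[O-]`, which bears C1 and C2. In partner A a dimethylamino group stands on C9, and the chain runs from C9 through C4 and C7 to the methylene end C3. In partner B the nitro group stands on C1 and a methyl group on C2. The product `C[C@H:2]1[C@H:1]([N+](=O)[O-])[CH2:3][CH:7]=[CH:4][C@@H:9]1N(C)C` is a six-membered ring. To reach it, C3-C1 forms and C9-C2 forms, while C7-C4 rises to a double bond. Each of C3-C7, C4-C9 and C1-C2 drops to a single bond.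

From these drawings the forecaster reasoned that the amino group pushes electron density into the chain of four carbons. It reasoned that the nitro group pulls density out of the alkene. A transfer of charge from the one molecule to the other was expected to carry the step. The forecaster thought that C3 has the greater weight in the donating orbital and that C2 is the site that takes up electrons most readily. These two atoms are not joined in this orientation, and the forecaster judged that the pairing should therefore cost something. The barrier was expected to stand above that of the other orientation, yet it should stay moderate because both partners were thought to be strong in their roles. The bond to C2 was expected to be the tighter one at the saddle point, and the bond from C3 should trail it at greater separation. The forecaster argued that bond formation could start while the molecules are still apart, so the saddle point should be central between the two ends of the path.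

What has to be known before anything else is the geometry of the saddle point. There the reacting atoms form a ring of six atoms, in the endo shape, and the path runs in one stage. How close has the methylene end come to the carbon that bears the nitro group? The optimised structure has C3-C1 measuring 2.11 Å at the transition state. On that distance, the forecast of 2.45 Å for C3-C1 is 0.34 Å longer than the calculated value. The same question goes to the other new bond, at the carbon that bears the amino group. Here the calculation finds C9-C2 measuring 2.27 Å. The forecast of 2.10 Å for C9-C2 is 0.17 Å shorter than the calculated value. The guess that the bond to C2 would be the tighter one does not hold: C3-C1 is the shorter of the two.

A length alone does not say how much of a bond is there, and a second scale is needed: bond orders are Wiberg bond orders in the IAO basis and charges are IAO charges, at B3LYP-D3(BJ)/def2-SVP. On that scale, C3-C1 has covered 42% of the way to its product bond order at the transition state, and C9-C2 has covered 35% of the way to its product bond order. As a single figure for the pair, on average the two forming bonds stand at 38% of their change in bond order. The same analysis yields a synchronicity of 0.92 at the transition state. Where on the way from reactants to product does this place the saddle point? The blind forecast that the transition state would be central does not hold: the transition state is early.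

The height remains to be asked about, and a height needs a convention: energies are given in electronic energy at ωB97M-V/def2-TZVP//B3LYP-D3(BJ)/def2-SVP in the gas phase, unless something else is named, and a barrier is counted from the separated molecules. What does it cost to bend each molecule into the shape it has at the saddle point? For the first molecule the computed answer is 21.4 kcal/mol of electronic energy to distort partner A into its transition-state shape at B3LYP-D3(BJ)/def2-SVP in the gas phase. For the second it is 14.4 kcal/mol of electronic energy to distort partner B into its transition-state shape at B3LYP-D3(BJ)/def2-SVP in the gas phase. Against these costs stands an electronic interaction energy of -23.4 kcal/mol between the two distorted partners at the transition state at B3LYP-D3(BJ)/def2-SVP in the gas phase. One answer on the climb is a barrier in electronic energy above the separated molecules at B3LYP-D3(BJ)/def2-SVP in the gas phase that comes to 12.5 kcal/mol. Beside it the calculation sets a barrier in electronic energy above the separated molecules at ωB97M-V/def2-TZVP//B3LYP-D3(BJ)/def2-SVP in the gas phase that comes to 19.0 kcal/mol. As to this height, the blind forecast of 17.0 kcal/mol for the barrier in electronic energy above the separated molecules at ωB97M-V/def2-TZVP//B3LYP-D3(BJ)/def2-SVP in the gas phase lies 2.0 kcal/mol under the calculated value and counts as a hit.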